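`CO[C:1]1=[CH:3][CH:5]=[CH:7][C@@H:2]1[SiH3:9]>>CO[C@@:1]1([SiH3:9])[CH:3]=[CH:5][CH:7]=[CH:2]1`

`Br[C:1]1=[CH:3][CH:5]=[CH:7][C@H:2]1[SiH3:9]>>Br[C@@:1]1([SiH3:9])[CH:2]=[CH:7][CH:5]=[CH:3]1`

As drawn, from left to right, either reaction is a [1,5]-sigmatropic shift of a silyl group around a cyclopentadiene ring.

One thing differs between the two drawings: the group on C1, methoxy in the methoxy member and bromo in the bromo member. Everything else matches atom for atom. Each reactant is a five-membered carbon ring with one saturated ring carbon, C2, which holds a silyl group and a hydrogen. C1 is its neighbour in the ring. The drawn double bonds are C1-C3 and C5-C7. In both members the Si9-C1 bond forms and the Si9-C2 bond breaks. C1-C3 and C5-C7 drop to single bonds; C2-C7 and C3-C5 rise to double bonds. Note for later: the changed group stands on an atom that gains a bond, right next to the atom that loses one. Each product is a cyclopentadiene whose saturated carbon is C1, holding the silyl group and the methoxy or bromo group on the same atom.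

The zero of both barriers is the reactant at its lowest located minimum; no lower barrier is named where the two lie within 1.0 kcal/mol; both kinds of energy rest on the geometries computed at B3LYP-D3(BJ)/def2-SVP, and the harmonic frequencies are computed there too; all barriers here come from one level, B3LYP-D3(BJ)/def2-SVP, in the gas phase; for the free energies every molecule counts as an ideal gas at 1 atm and 298.15 K.

In electronic energy, the methoxy member has a barrier of 20.9 kcal/mol and the bromo member one of 17.6 kcal/mol; between the two lies a gap of 3.3 kcal/mol, the bromo member being the lower.

The barriers in free energy are 21.2 kcal/mol for the methoxy member and 18.0 kcal/mol for the bromo member, a gap of 3.2 kcal/mol with the bromo member as the lower.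

The change from electronic energy to free energy moves the methoxy member's barrier by +0.3 kcal/mol and the bromo member's by +0.4 kcal/mol: the gap (the bromo member's barrier less the methoxy member's) goes from -3.3 kcal/mol to -3.2 kcal/mol and so moves by 0.1 kcal/mol.

With 132 pairs of 107 reactions of this class counted, 0.5 kcal/mol is the median size of a barrier's move and 0.3 kcal/mol that of a gap's; eight of ten gaps move by 0.6 kcal/mol or less; of the 98 pairs whose gap is called in electronic energy, the order is kept in free energy by 93, turned round by none and too close to call for 5; this pair is one of those counted.

When a further pair of the class is taken up, take the gap in electronic energy as the estimate of the gap in free energy, usually to within 0.6 kcal/mol; the barriers themselves move somewhat further: 0.5 kcal/mol in the median against 0.3 kcal/mol, less than twice as far; how true the harmonic treatment is lies outside these numbers.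

For this pair the gap's move is 0.1 kcal/mol: within the 0.6 kcal/mol of eight in ten; the bromo member has the lower barrier in electronic energy and in free energy alike: the order holds.

How often such an estimate holds was counted on some computed cases of the class; for further cases it may hold less often.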